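The starting ring `CC(C)(C)[C:6]1=[CH:3][CH2:2][O:4][S@@:5](=O)[CH2:8]1` has six atoms: S5, O4, C2, C3, C6 and C8. A tert-butyl group sits on C6, which is double-bonded to C3. The methylene carbon C2 lies between C3 and the ring oxygen O4, and the methylene carbon C8 lies between C6 and S5. S5 carries one further oxygen outside the ring.

What has to happen for sulfur dioxide to leave? C8-S5 breaks and C2-O4 breaks. In the drawn structures C8-C6 rises to a double bond, C3-C2 rises to a double bond, O4-S5 rises to a double bond and C6-C3 drops to a single bond. The whole change is `CC(C)(C)[C:6]1=[CH:3][CH2:2][O:4][S@@:5](=O)[CH2:8]1>>CC(C)(C)[C:6]([CH:3]=[CH2:2])=[CH2:8].O=[S:5]=[O:4]`. The products are the diene `C=CC(=C)C(C)(C)C` and `O=S=O`.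

Where is the fork? Both paths change the same bonds, and in both the reacting atoms form a ring of six atoms at the transition state. One path goes by the name exo and starts from `CC(C)(C)[C:6]1=[CH:3][CH2:2][O:4][S@@:5](=O)[CH2:8]1`. The other goes by the name endo and starts from `CC(C)(C)[C:6]1=[CH:3][CH2:2][O:4][S@:5](=O)[CH2:8]1`. The two drawings are mirror images, but the configuration written at S5 is arbitrary: either enantiomer can take either path.

What would one say from the structures alone? The forecaster reasoned that the two reactants should be mirror images of equal energy, so that any gap would have to come from the two transition states. It reasoned that the endo arrangement would bring the outer oxygen on sulfur close to the emerging diene and that this contact would stabilise the transition state. The forecaster thought that the exo arrangement would lack this contact. The tert-butyl group was thought to act on both barriers about equally. The forecaster expected that the endo path would have the lower barrier, by a clear margin.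

For the energies, the level is ωB97M-V/def2-TZVP//B3LYP-D3(BJ)/def2-SVP in the gas phase and the energies are given in electronic energy, unless something else is named; a barrier is counted from the reactant at its lowest located minimum. On the ordering of the two paths, the blind forecast that the endo path would have the lower barrier holds: the barrier in electronic energy above the reactant at its lowest located minimum at ωB97M-V/def2-TZVP//B3LYP-D3(BJ)/def2-SVP in the gas phase on the exo path, 26.1 kcal/mol, is higher than that on the endo path, 24.6 kcal/mol. The blind forecast of 2.0 kcal/mol for the gap by which the endo path would lie below the other, both barriers taken in electronic energy above the reactant at its lowest located minimum at ωB97M-V/def2-TZVP//B3LYP-D3(BJ)/def2-SVP in the gas phase, came out 0.5 kcal/mol too large, which counts as a hit.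

How do the breaking bonds stand at each saddle point? The exo structure shows lengths of 2.28 Å for C8-S5 and 2.02 Å for C2-O4 at the exo transition state. The endo structure shows lengths of 2.22 Å for C8-S5 and 1.99 Å for C2-O4 at the endo transition state.

What is the verdict from the common zero? In the calculation, the barrier in electronic energy above the reactant at its lowest located minimum at ωB97M-V/def2-TZVP//B3LYP-D3(BJ)/def2-SVP in the gas phase of the exo path lies 1.5 kcal/mol above that of the endo path. Accordingly, the endo path is favoured over the exo path, of the paths computed.

What do the two paths share? Regarding the place of the saddle point along the path, the transition state is central in both paths. For the charges, by bond order is meant the Wiberg bond order in the IAO basis, by charge the IAO charge, at B3LYP-D3(BJ)/def2-SVP, and the two paths are about the same in the charge on C8, the charge on C2, the charge on O4 and the charge on S5, all at the transition state. As to the energy of the fragmentation itself, the reaction energy in electronic energy between the separate, relaxed molecules of the two sides at ωB97M-V/def2-TZVP//B3LYP-D3(BJ)/def2-SVP in the gas phase on the endo path, 12.4 kcal/mol, and that on the exo path, 12.4 kcal/mol, are about the same.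

What sets the two transition states apart? For the carbon-sulfur bond, C8-S5 at the endo transition state, 2.22 Å, is shorter than that bond at the exo transition state, 2.28 Å.

And the barriers at the level of the geometry itself? There the barrier in electronic energy above the reactant at its lowest located minimum at B3LYP-D3(BJ)/def2-SVP in the gas phase on the endo path, 19.9 kcal/mol, is lower than that on the exo path, 21.7 kcal/mol.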